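`CO[C:9]([O:7][C@H:5](C(F)(F)F)[CH:1]=[CH2:6])=[CH2:4]`

Notes to self on this rearrangement, bonds before anything else. C4-C6 forms and O7-C5 breaks. Around those two, the drawn structures shift their double bonds: C9-O7 rises to a double bond, C5-C1 rises to a double bond, C4-C9 drops to a single bond, and C1-C6 drops to a single bond. The reactant is `CO[C:9]([O:7][C@H:5](C(F)(F)F)[CH:1]=[CH2:6])=[CH2:4]` and the product is `CO[C:9](=[O:7])[CH2:4][CH2:6]/[CH:1]=[CH:5]\C(F)(F)F`. Reading the labels: C9 carries the methoxy group and the methylene end C4, O7 links C9 to C5, C5 carries the trifluoromethyl group, and C1 joins C5 to the other methylene end C6. The six labelled atoms are one chain in one molecule, so the change needs no second partner. At the transition state the reacting atoms form a ring of six atoms, and its shape is a chair.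

What I want to pin down for later: how high is the barrier of this saddle point, and what exactly is being quoted when I write that word? From which minimum is the count taken? What do other levels give on the same geometries?

Convention before any energy: what follows is electronic energy at ωB97M-V/def2-TZVP on geometries from B3LYP-D3(BJ)/def2-SVP in the gas phase wherever nothing else is named, with each barrier counted from the reactant at its lowest located minimum. With that convention the calculation gives a barrier in electronic energy above the reactant at its lowest located minimum at ωB97M-V/def2-TZVP//B3LYP-D3(BJ)/def2-SVP in the gas phase that comes to 27.5 kcal/mol.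

Now the starting point of the count. There is one molecule here, yet the count can start from a second place. For the same saddle point the computed result is then a barrier in electronic energy above the minimum at the reactant end of the path at ωB97M-V/def2-TZVP//B3LYP-D3(BJ)/def2-SVP in the gas phase that comes to 20.0 kcal/mol. Whenever I copy a number into my summary I have to write its zero next to it.

Next the level of theory, geometries untouched. Side by side: on the geometries optimised at B3LYP-D3(BJ)/def2-SVP, the saddle point's and those of the minima on both sides, the barrier in electronic energy above the reactant at its lowest located minimum in the gas phase comes to 20.9 kcal/mol at B3LYP-D3(BJ)/def2-SVP, 21.9 kcal/mol at B3LYP-D3(BJ)/def2-TZVP, 25.1 kcal/mol at M06-2X/6-31G(d), 23.0 kcal/mol at PBE0-D3(BJ)/def2-SVP and 27.5 kcal/mol at ωB97M-V/def2-TZVP.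

Then each shift against the level that the geometries come from. With the triple-zeta basis, in electronic energy in the gas phase, the change from B3LYP-D3(BJ)/def2-SVP to B3LYP-D3(BJ)/def2-TZVP//B3LYP-D3(BJ)/def2-SVP moves the barrier, counted from the reactant at its lowest located minimum, by 0.9 kcal/mol, which counts as about the same. For the next functional, in electronic energy in the gas phase, the change from B3LYP-D3(BJ)/def2-SVP to M06-2X/6-31G(d)//B3LYP-D3(BJ)/def2-SVP raises the barrier, counted from the reactant at its lowest located minimum, by 4.2 kcal/mol. For the remaining one with a shift of its own, in electronic energy in the gas phase, the change from B3LYP-D3(BJ)/def2-SVP to PBE0-D3(BJ)/def2-SVP//B3LYP-D3(BJ)/def2-SVP raises the barrier, counted from the reactant at its lowest located minimum, by 2.1 kcal/mol.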